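Two bonds change in `C1CC(C[CH2:8][N+:4]#[C-:1])C1>>C1CC(C[CH2:8][C:1]#[N:4])C1`: C8-C1 forms and C8-N4 breaks. As drawn, from left to right, this step is a rearrangement of an isocyanide to a nitrile.

Start with the reactant, `[C-:1]#[N+:4][CH2:8]CC1CCC1`. What do you see at the carbon end of the molecule? You see a four-membered carbon ring. Three of its carbons are plain methylene groups, and the fourth bears the one substituent, a chain of two methylene groups. The outer methylene of that chain is C8.

What is C8 attached to? Look at the other end of the drawing. C8 is bonded to N4, and N4 carries a formal positive charge. N4 is triply bonded to C1, the terminal carbon, and C1 carries a formal negative charge. So nitrogen is the atom that links the group to the chain, and carbon stands at the open end. C1 bears no hydrogen and no substituent, and its one neighbour in the reactant is N4.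

Which atoms take part in the change of connection? You need three: C8, C1 and N4. C8 keeps its two hydrogens and its bond to the neighbouring methylene. No ring bond forms or breaks, and the ring carbons carry the same atoms on both sides of the arrow.

Now read the product, `[N:4]#[C:1][CH2:8]CC1CCC1`. The new bond is C8-C1. C1 now bears C8 and keeps its triple bond to N4, N4 is the terminal atom of a cyano group, and both atoms are drawn free of formal charge.

Both barriers are electronic energies in the gas phase, counted from the reactant at its lowest located minimum, on geometries from B3LYP-D3(BJ)/def2-SVP. Between B3LYP-D3(BJ)/def2-SVP and ωB97M-V/def2-TZVP this step's barrier moves by -5.6 kcal/mol: from 43.3 kcal/mol to 37.7 kcal/mol. Eight of ten of the 192 steps of its class computed alike show a move between -5.7 kcal/mol and -4.8 kcal/mol, with a median of -5.0 kcal/mol: this step lies inside that span. In eight of ten or more of these steps the class's median, added to the barrier at B3LYP-D3(BJ)/def2-SVP, gave the barrier at ωB97M-V/def2-TZVP to within 0.7 kcal/mol: on a next step of the class computed alike allow for that much. For this step too the sum came within the allowance: 38.3 kcal/mol, 0.6 kcal/mol from its barrier at ωB97M-V/def2-TZVP.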